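`c1ccc(C[C:5]([CH2:1][CH2:2][CH:8]=[CH2:7])=[CH2:9])cc1`

The bond C7-C9 has to form and the bond C2-C1 has to break in the step `c1ccc(C[C:5]([CH2:1][CH2:2][CH:8]=[CH2:7])=[CH2:9])cc1>>c1ccc(C[C:5](=[CH2:1])[CH2:9][CH2:7][CH:8]=[CH2:2])cc1`. Read along the chain of the reactant, C9, C5, C1, C2, C8 and C7 are six carbons in a row, with a double bond at each end. The benzyl group stays on C5 on both sides of the step. As drawn, C7-C8 drops to a single bond and C5-C9 drops to a single bond, while C8-C2 rises to a double bond and C1-C5 rises to a double bond. The step drawn here, read from left to right, is a Cope rearrangement. The molecules on the two sides of this step are the same, though atoms have changed places: the step is degenerate.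

At the saddle point the reacting atoms form a ring of six atoms, with a chair shape. The saddle point and the minima on both sides were optimised at B3LYP-D3(BJ)/def2-SVP, and every other level is a single point on those geometries. How high is the barrier to this exchange of bonds at the geometry's own level, and how far does the number differ at B3LYP-D3(BJ)/def2-TZVP, PBE0-D3(BJ)/def2-SVP and PBE0-D3(BJ)/def2-TZVP?

Throughout, unless something else is named, barriers are counted from the reactant at its lowest located minimum and given in electronic energy, in the gas phase, at B3LYP-D3(BJ)/def2-SVP. Start with the change of basis set alone: from B3LYP-D3(BJ)/def2-SVP to B3LYP-D3(BJ)/def2-TZVP//B3LYP-D3(BJ)/def2-SVP the barrier, counted from the reactant at its lowest located minimum, moves by 0.1 kcal/mol: the two values count as about the same; both barriers are in electronic energy in the gas phase. A change of functional on the basis set of the geometry comes next: from B3LYP-D3(BJ)/def2-SVP to PBE0-D3(BJ)/def2-SVP//B3LYP-D3(BJ)/def2-SVP the barrier, counted from the reactant at its lowest located minimum, rises by 1.2 kcal/mol; both barriers are in electronic energy in the gas phase. Functional and basis set changed in one move give the third shift: from B3LYP-D3(BJ)/def2-SVP to PBE0-D3(BJ)/def2-TZVP//B3LYP-D3(BJ)/def2-SVP the barrier, counted from the reactant at its lowest located minimum, moves by 0.8 kcal/mol: the two values count as about the same; both barriers are in electronic energy in the gas phase.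

The barriers themselves stand in the same order of levels. With the saddle point and the minima on both sides kept as optimised at B3LYP-D3(BJ)/def2-SVP, the barrier in electronic energy above the reactant at its lowest located minimum in the gas phase comes to 33.2 kcal/mol at B3LYP-D3(BJ)/def2-SVP, 33.3 kcal/mol at B3LYP-D3(BJ)/def2-TZVP, 34.4 kcal/mol at PBE0-D3(BJ)/def2-SVP and 34.0 kcal/mol at PBE0-D3(BJ)/def2-TZVP.

What lies between the two ends of the step in energy? The calculation has a reaction energy that comes to 0.0 kcal/mol between the reactant and the product, each at its lowest located minimum, in electronic energy at B3LYP-D3(BJ)/def2-SVP in the gas phase. Next comes a reaction energy that comes to 0.0 kcal/mol between the reactant and the product, each at its lowest located minimum, in electronic energy at B3LYP-D3(BJ)/def2-TZVP//B3LYP-D3(BJ)/def2-SVP in the gas phase. A further single point gives a reaction energy that comes to 0.0 kcal/mol between the reactant and the product, each at its lowest located minimum, in electronic energy at PBE0-D3(BJ)/def2-SVP//B3LYP-D3(BJ)/def2-SVP in the gas phase. The remaining single point gives a reaction energy that comes to 0.0 kcal/mol between the reactant and the product, each at its lowest located minimum, in electronic energy at PBE0-D3(BJ)/def2-TZVP//B3LYP-D3(BJ)/def2-SVP in the gas phase.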